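`CC(=O)[CH:8]=[N+:2]=[N-:6].CC(=O)[C:4](C)=[CH2:5]`

Notes to self, bonds to begin with: C8-C4 forms and N6-C5 forms. Those are the only two new bonds in this step, and nothing is marked as breaking. The whole reaction with labels is `CC(=O)[CH:8]=[N+:2]=[N-:6].CC(=O)[C:4](C)=[CH2:5]>>CC(=O)[C@@H:8]1[N:2]=[N:6][CH2:5][C@@:4]1(C)C(C)=O`.

The partners. One is `CC(=O)[CH:8]=[N+:2]=[N-:6]`, where C8 carries an acetyl group and a hydrogen and is joined to N2, which is joined to the terminal N6. As drawn, N2 holds the positive formal charge and N6 the negative one. The other partner is `CC(=O)[C:4](C)=[CH2:5]`, with C4 bearing a methyl and an acetyl group and C5 being the methylene end. In the product `CC(=O)[C@@H:8]1[N:2]=[N:6][CH2:5][C@@:4]1(C)C(C)=O` the atoms C8, N2, N6, C5 and C4 make up a five-membered ring. Reading the drawings, C8-N2 drops to a single bond and C4-C5 drops to a single bond. At the saddle point the reacting atoms form a ring of five atoms.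

Questions I want answered while walking along the path. Where do C8-C4 and N6-C5 stand near the reactant end, and what is the energy there? Where does the transition state lie? How high is the barrier? Do the bonds change in one go or in separate stages? Where does each new bond reach the midpoint of its change?

Conventions, so that I can reread this later: unless something else is named, an energy here is an electronic energy at B3LYP-D3(BJ)/def2-SVP in the gas phase, and a barrier is counted from the complex of the two partners. Also, the bond orders are of Wiberg's kind, in the IAO basis.

Start at the reactant end and look at the two gaps that have to close, carbon to carbon and nitrogen to carbon. In the calculation, at 3% of the stretch of the path in which the bonds change the electronic energy at B3LYP-D3(BJ)/def2-SVP in the gas phase is 9.1 kcal/mol above the complex of the two partners, with C8-C4 at 2.76 Å (bond order 0.04), N6-C5 at 2.49 Å (0.07).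

Next thing to locate is the top of the profile. On the computed path, the transition state lies at 46% of the stretch of the path in which the bonds change. As for its character, judged by how far the bond changes have come, the transition state is early. The height of that top is a barrier of 21.1 kcal/mol in electronic energy above the complex of the two partners at B3LYP-D3(BJ)/def2-SVP in the gas phase. A single point on the same geometry gives a barrier of 23.8 kcal/mol in electronic energy above the complex of the two partners at ωB97M-V/def2-TZVP//B3LYP-D3(BJ)/def2-SVP in the gas phase.

Now the shape question. Along the path the bonds change in one stage. For the midpoints of the two new bonds, N6-C5 reaches half of its change at 49% of the stretch of the path in which the bonds change, and C8-C4 reaches half of its change at 59% of that stretch.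

Finally the product side of the top. What to look at there is the same pair of distances and their bond orders, plus the energy still left above the zero. The optimised path shows that at 75% of the stretch of the path in which the bonds change the electronic energy at B3LYP-D3(BJ)/def2-SVP in the gas phase is 9.7 kcal/mol above the complex of the two partners, with C8-C4 at 2.03 Å (bond order 0.64), N6-C5 at 1.69 Å (0.83).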